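A: Nothing is made or broken in either step, and start and end are drawn alike. The first is `[c:1]1(-[c:9]2[cH:3]cc(c[c:11]2[F:6])F)[c:10](=[O:7])cc(C)o[c:4]1-[c:8]1ccc(S(C)(=O)=O)c[cH:5]1`, molecule A; the second is `c1c(C)cc[c:17](-[c:12]2n(c(=O)c([n:18][c:15]2-[c:14]2[c:13](cc(c[cH:16]2)C#N)F)N2CCC(N)CC2)C)c1`, molecule B.

B: Each shows a turn about the bond linking two aromatic rings, through the plane.

A: The moving bonds are C9-C1 in molecule A and C15-C14 in molecule B. In both, the axis runs from a fluorinated benzene ring to a heterocycle, a pyranone in molecule A and a pyrazinone in molecule B.

B: A neural network potential named OrbMol v2 gave the energies and geometries.

A: Start with the neighbours. Around C9-C1 of molecule A, C3 bears a hydrogen, C11 bears a fluorine, C10 bears a carbonyl oxygen and C4 bears an aryl ring. Of the four atoms beside the axis of molecule B, C13 bears a fluorine, C16 bears a hydrogen, C12 bears an aryl ring and N18 is bare.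

B: Both sets hold a fluorine, a hydrogen and an aryl ring; the fourth site is where they part.

A: Now the passage. At the saddle point C11 of molecule A faces C10 and C3 faces C4. In the flat form of molecule B C12 lines up with C16, and N18 with C13.

B: How far do the rings turn? At the saddle point the angle between the two ring planes of molecule A comes to 5°; it is about 65° in the first minimum and about 65° in the second minimum. At the saddle point the twist about C15-C14 of molecule B comes to 2°; it is about 60° in the first minimum and about 60° in the second minimum.

A: What does the geometry of molecule A give at the top? The torsion angle C11-C9-C1-C4 of molecule A is 176° in the transition structure. C9-C1 of molecule A reads 1.50 Å at the transition state, against 1.48 Å in the first minimum and 1.48 Å in the second minimum. The angle C11-C9-C1 of molecule A goes from 120° in the first minimum to 125° in the transition state and to 120° in the second minimum.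

B: Which contacts appear there? On the edge where C11 of molecule A faces C10, the closest contact at the transition state is F6···O7 at 2.46 Å. Where C3 of molecule A passes C4, H3···C8 closes to 2.25 Å in the transition structure.

A: And in molecule B? On the edge where C12 of molecule B faces C16, the closest contact at the transition state is C17···H16 at 2.21 Å.

B: What else moves? A turn about C4-C8 of molecule A comes with the motion. A turn about C17-C12 of molecule B comes with the motion.

A: The potential imitates ωB97M-V/def2-TZVPD.

B: Now the energies.

A: Barriers count from the starting form, in gas-phase electronic energy.

B: The end minus the start of molecule A comes to 0.1 kcal/mol, and the two count as level. The end minus the start of molecule B is 0.6 kcal/mol, too little to call one the lower.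

A: The computation yields a barrier of 19.4 kcal/mol for molecule A and an 8.5 kcal/mol barrier for molecule B.

B: Each barrier comes from one starting conformer only.

A: Side by side, then. Molecule A has the higher barrier, 10.9 kcal/mol above that of molecule B.

B: Away from the axis, molecule A carries a methylsulfonyl group and a methyl group, while molecule B carries a nitrile, a methyl group on nitrogen and an aminopiperidine ring.

A: The molecules differ in more than the groups beside the axis.

B: One last item.

A: Each molecule has one computed transition state here, and more may exist.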